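`[Cl:4][C:6][Cl:3].C[C:2]#[C:7]C`

The bonds C6-C2 and C6-C7 have to be made, and no bond has to be broken outright, in the reaction `[Cl:4][C:6][Cl:3].C[C:2]#[C:7]C>>C[C:2]1=[C:7](C)[C@:6]1([Cl:4])[Cl:3]`. C2-C7 drops to a double bond: it is drawn triple on the left and double on the right. Cl4-C6 and C6-Cl3 are drawn as single bonds on both sides.

What does each reactant bring? The first, `[Cl:4][C:6][Cl:3]`, is dichlorocarbene: the carbon C6 with the two chlorines Cl3 and Cl4 and no other neighbour, and with no formal charge drawn. The second, `C[C:2]#[C:7]C`, is an alkyne with four carbons in a row: a methyl group on C2, a methyl group on C7, and the triple bond between them.

What has to happen at each carbon? C6 has two bonds on the left and four on the right, to Cl3, Cl4, C2 and C7. C2 and C7 each keep their methyl group, and each gains C6 as a new neighbour.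

What comes out? The product `C[C:2]1=[C:7](C)[C:6]1([Cl:4])[Cl:3]` is a cyclopropene. Its three-membered ring consists of C2, C7 and C6, with the double bond between C2 and C7 and both chlorines on C6. Read from C6, the ring has the same group on C2 as on C7: a methyl group.

Does anything leave? Every atom of the two reactants is found again in the product. This is an addition of C6 to the two alkyne carbons, with C6-C2 and C6-C7 forming in the same step.

Each number in a solvent rests on single points at the gas-phase geometries, in electronic energy at B3LYP-D3(BJ)/def2-SVP, and is set against the gas phase; the barrier is counted from the complex of the two partners; up to 0.5 kcal/mol counts as about the same. The calculation gives a barrier of 0.4 kcal/mol in the gas phase.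

The conductor-like model lowers the barrier by 0.2 kcal/mol in acetonitrile and lowers it by 0.1 kcal/mol in toluene: both count as about the same as in the gas phase.

SMD lowers the barrier by 0.4 kcal/mol in acetonitrile and lowers it by 0.3 kcal/mol in toluene: both count as about the same as in the gas phase. For each solvent the two continuum models, the conductor-like one and SMD, give barriers within 0.5 kcal/mol of each other.

Charges are IAO charges. The labelled atoms are C6 with its chlorines Cl3 and Cl4 and the alkyne carbons C2 and C7, and at them C6-C2 and C6-C7 form and C2-C7 drops to a double bond. Signs aside, the labelled atoms bear 0.12 e less charge at the transition state than at the reactant end of the path. Take 100 steps computed alike whose labelled atoms bear over 0.10 e less charge, signs aside, at the transition state: acetonitrile in the conductor-like model lowers the barrier in 31 of them, leaves it about the same in 36 and raises it in 33; this step is among the 36 with about the same barrier; in SMD acetonitrile leaves this step's barrier about the same.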